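Notes to self on the step `C[C:7]1(C)[O:3][C:6]1(CN)[NH2:1]>>C[C:7](C)([NH2:1])[C:6](CN)=[O:3]`. Read the drawing before anything else. The reactant `C[C:7]1(C)[O:3][C:6]1([NH2:1])CN` has a three-membered ring made of C7, O3 and C6. C7 carries two methyl groups. C6 carries the amino nitrogen N1 and an aminomethyl group. In the product `C[C:7](C)([NH2:1])[C:6](=[O:3])CN` the small ring is gone, N1 sits on C7, and C6 holds a carbonyl oxygen next to the aminomethyl group.

Bond bookkeeping from the two drawings: C7-N1 forms, C7-O3 breaks, C6-N1 breaks, and C6-O3 rises to a double bond. The four reacting atoms C7, O3, C6 and N1 make a ring of four atoms at the transition state.

What would one say from the structures alone? The forecaster mistakenly reasoned that the two methyl groups make C7 the ring carbon best able to carry positive charge as the oxygen departs (that carbon is really C6, where the lone pair of N1 can stabilise a cation). It reasoned that the carbon-oxygen cleavage would therefore be the more advanced change at the saddle point, with the nitrogen bridge expected to be only partly made. The forecaster pictured the oxygen well out from C7, and it expected the old carbon-nitrogen bond to be clearly stretched too. On the cost, the forecaster argued that opening the ring with no acid on the oxygen should be expensive, and it thought a neutral shift of nitrogen would add to the price.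

Now the geometry of the saddle point. The calculation gives 2.18 Å for C7-N1 and 2.31 Å for C7-O3 and 1.51 Å for C6-N1 at the transition state. On the ring bond to oxygen: the forecast of 2.12 Å for C7-O3 is 0.19 Å shorter than the calculated value. On the old bond to nitrogen: the forecast of 1.88 Å for C6-N1 is 0.37 Å longer than the calculated value.

Lengths alone do not tell me how far each bond has changed, so I need bond orders. A word on what they mean in these notes: charges are IAO charges and bond orders are Wiberg bond orders in the IAO basis, at B3LYP-D3(BJ)/def2-SVP on the data set's geometries. The calculation gives a C7-O3 bond order of 0.24 at the transition state and a C6-N1 bond order of 0.84. As shares of the change between the two sides: C7-O3 has made 78% of its change in bond order, and C6-N1 has made 21% of its change in bond order. On these two breaking bonds: the blind forecast that C7-O3 would be further along than C6-N1 at the transition state holds: at the transition state, C6-N1 is less advanced than C7-O3. For the new bond, C7-N1 has made 31% of its change in bond order at the transition state, and C7-O3 is further along than C7-N1 at the transition state. The carbonyl in the making shows up as a C6-O3 bond order of 1.20 at the transition state.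

Where does the charge sit in this picture? The calculation puts C7 with a charge of 0.25 e and O3 with a charge of -0.69 e.

How even are the three changes, and where does the saddle point stand between the two sides? The calculation gives a synchronicity of 0.60 at the transition state. Over all three, on average the three forming and breaking bonds stand at 43% of their change in bond order at the transition state, and the saddle point is central.

Only now the energies. The convention for these notes: the level is B3LYP-D3/TZVP in the gas phase and the energies are given in electronic energy, unless something else is named; a barrier is counted from the reactant as the data set optimised it on its own. The RGD1 data set reports no path followed from this saddle point at a DFT level; it assigned the saddle point to this reaction with a trained classifier; the energies, at B3LYP-D3/TZVP, are the set's own, and the bond orders and charges are ours, at B3LYP-D3(BJ)/def2-SVP on the set's geometries. For the climb the calculation gives a barrier in electronic energy at B3LYP-D3/TZVP in the gas phase (above the reactant as the data set optimised it on its own) that comes to 43.2 kcal/mol. On that height: the blind forecast of 38.0 kcal/mol for the barrier in electronic energy at B3LYP-D3/TZVP in the gas phase (above the reactant as the data set optimised it on its own) lies 5.2 kcal/mol under the calculated value. Comparing the two sides, the calculation gives a -19.2 kcal/mol reaction energy in electronic energy at B3LYP-D3/TZVP in the gas phase (between the molecules of the two sides, each as the data set optimised it on its own). For the way back it gives a reverse barrier of 62.3 kcal/mol in electronic energy at B3LYP-D3/TZVP in the gas phase (above the product as the data set optimised it on its own).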